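Question: how high is the barrier of the step `C/[C:4]([N:5]=[N+:9]=[N-:3])=[N:7]\c1ccc(-c2cc(F)cc(F)c2)cc1>>C[c:4]1[n:5][n:9][n:3][n:7]1-c1ccc(-c2cc(F)cc(F)c2)cc1`, and what does its transition state look like?

The forecaster could see the structures, the bonds that change, the level and the medium. It could see no number of the calculation, neither an energy nor a length. The step drawn here, read from left to right, is an azide-tetrazole ring closure.

Read from the left, the reactant has C4 carrying the methyl group, N5 of the azide chain and a double bond to N7. The chain runs from N5 through N9 to N3, and N3 is its free end. N7 carries the aryl group, a benzene ring bearing a second ring with two fluorines. The product holds a five-membered ring of one carbon and four nitrogens, with the methyl group on the carbon and the aryl group on a nitrogen. N7-N3 forms, and no bond breaks. C4-N5, N7-C4, N5-N9 and N9-N3 stay in place while their orders change.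

From these structures the forecaster reasoned that the lone pair of N7 would attack N3 while the electrons of the azide and of the carbon-nitrogen double bond would reorganize into the ring. The forecaster thought that the barrier would depend on how far the chain would have to bend and how much linearity the azide would have to give up. It reasoned that the trans placement of the aryl group would already point the lone pair of N7 toward the chain. It expected that a rotation about C4-N5 would then bring the chain into a curled form. The forecaster assumed that the methyl group would neither block the approach nor strongly alter N7. It judged the two fluorines too remote to matter. The aryl group should draw on the lone pair of N7 and make its use somewhat dearer than in an alkyl case. A loss of rotational entropy should add to the cost in free energy. The forecaster pictured the transition state with N7 and N3 close enough for orbital overlap but short of a full bond, with the azide bent considerably. The forecaster concluded that this transition state would be central, with the forming bond midway between a nonbonded contact and the final ring bond.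

Now to the answer from the calculation. What follows is free energy (low modes after Grimme, 1 M) at ωB97M-V/def2-TZVP on geometries from B3LYP-D3(BJ)/def2-SVP in the gas phase wherever nothing else is named, with each barrier counted from the minimum at the reactant end of the path. The path runs in one stage, and its saddle point has a single imaginary frequency of 261i cm-1.

For the barrier, the medium comes up at the start. Going from the gas phase to a conductor-like polarizable continuum model of toluene at B3LYP-D3(BJ)/def2-SVP, in electronic energy, moves the barrier, counted from the minimum at the reactant end of the path, by 0.3 kcal/mol, which counts as about the same. Going from the gas phase to a conductor-like polarizable continuum model of acetonitrile at B3LYP-D3(BJ)/def2-SVP, in electronic energy, moves the barrier, counted from the minimum at the reactant end of the path, by 0.7 kcal/mol, which counts as about the same. Going from the gas phase to the SMD (solvation model based on density) continuum model of acetonitrile at B3LYP-D3(BJ)/def2-SVP, in electronic energy, lowers the barrier, counted from the minimum at the reactant end of the path, by 1.4 kcal/mol.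

Next comes the level. Keeping the structures of the saddle point and of the minima on both sides as B3LYP-D3(BJ)/def2-SVP gave them, the barrier in free energy (low modes after Grimme, 1 M) above the minimum at the reactant end of the path in the gas phase is 14.4 kcal/mol at B3LYP-D3(BJ)/def2-SVP, 12.4 kcal/mol at B3LYP-D3(BJ)/6-31G(d), 18.1 kcal/mol at M06-2X/def2-TZVP, 16.0 kcal/mol at ωB97X-D/def2-SVP and 15.2 kcal/mol at ωB97M-V/def2-TZVP. The blind forecast of 17.0 kcal/mol for the barrier in free energy (low modes after Grimme, 1 M) above the minimum at the reactant end of the path at ωB97M-V/def2-TZVP//B3LYP-D3(BJ)/def2-SVP in the gas phase was 1.8 kcal/mol too high, which counts as a hit.

For the step as a whole, the calculation has a reaction energy of -14.9 kcal/mol in free energy (low modes after Grimme, 1 M) between the minima at the two ends of the path at ωB97M-V/def2-TZVP//B3LYP-D3(BJ)/def2-SVP in the gas phase.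

Now the geometry of the new bond. The path ends with an N7-N3 distance of 1.36 Å at the product end of the path, and the saddle point has an N7-N3 distance of 2.16 Å at the transition state. The forecast of 2.00 Å for N7-N3 was 0.16 Å too short.

The electrons remain. By bond order is meant the Wiberg bond order in the IAO basis, by charge the IAO charge, at B3LYP-D3(BJ)/def2-SVP. For one atom of the new bond, the calculation assigns N7 with a charge of -0.31 e at the reactant end of the path and N7 with a charge of -0.24 e at the transition state. For the other atom it assigns N3 with a charge of -0.11 e at the reactant end of the path and N3 with a charge of -0.06 e at the transition state.

The saddle point shows N7-N3 with a bond order of 0.33, C4-N5 with a bond order of 1.15 and N7-C4 with a bond order of 1.67. The azide chain there has N9-N3 with a bond order of 2.21. N7-N3 has made 25% of its change in bond order. The blind forecast that the transition state would be central does not hold: the saddle point is early.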